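Which number do I give when someone asks for the barrier of this step?

Let us start from the drawing and leave the energies aside for a moment: `O=[C:5]=[CH:8]/[CH:4]=[CH:7]\[CH:1]=[CH:2]/OC(F)(F)F>>O=[C:5]1[CH:8]=[CH:4][CH:7]=[CH:1][C@@H:2]1OC(F)(F)F`. The reacting atoms are the two ends of a chain of six carbons. C5 carries a doubly bonded oxygen and is doubly bonded to C8 as well. C2, at the other end, is doubly bonded to C1 and carries an oxygen that bears the trifluoromethyl group. The four carbons between them, C8, C4, C7 and C1, each hold one hydrogen. In the product the chain has closed to a six-membered ring. The new bond is C5-C2. Around the ring, C8-C4 and C7-C1 rise to double bonds, while C5-C8, C4-C7 and C1-C2 drop to single bonds.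

As drawn, from left to right, this step is a six-electron ring closure of a dienylketene to a cyclohexa-2,4-dienone.

Your question now splits into several smaller ones. How high does the saddle point of this step stand above its start? Does that number move if the structures stay fixed and the level of theory changes? Does it move with the medium? And where does the path end?

A barrier needs a convention before it has a meaning. Throughout this answer, the level is ωB97M-V/def2-TZVP//B3LYP-D3(BJ)/def2-SVP in the gas phase and the energies are given in electronic energy, unless something else is named; a barrier is counted from the minimum at the reactant end of the path. For this saddle point the calculation finds a barrier in electronic energy above the minimum at the reactant end of the path at ωB97M-V/def2-TZVP//B3LYP-D3(BJ)/def2-SVP in the gas phase that comes to 21.8 kcal/mol. Quote that figure with its convention beside it.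

Now for the level of theory. Leave every atom where it is and change only how the energy is evaluated. Keeping the structures of the saddle point and of the minima on both sides as B3LYP-D3(BJ)/def2-SVP gave them, the barrier in electronic energy above the minimum at the reactant end of the path in the gas phase is 18.2 kcal/mol at B3LYP-D3(BJ)/def2-SVP, 19.8 kcal/mol at M06-2X/6-31G(d), 18.3 kcal/mol at PBE0-D3(BJ)/def2-TZVP and 21.8 kcal/mol at ωB97M-V/def2-TZVP. It helps to take the comparisons one at a time, each against the level that produced the geometries. Set against B3LYP-D3(BJ)/def2-SVP, M06-2X/6-31G(d)//B3LYP-D3(BJ)/def2-SVP raises the barrier, counted from the minimum at the reactant end of the path, by 1.6 kcal/mol, both in electronic energy in the gas phase. Now the next level, against the same reference. Set against B3LYP-D3(BJ)/def2-SVP, PBE0-D3(BJ)/def2-TZVP//B3LYP-D3(BJ)/def2-SVP moves the barrier, counted from the minimum at the reactant end of the path, by 0.1 kcal/mol, which counts as about the same, both in electronic energy in the gas phase.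

The medium comes last, and here two solvents each get two treatments. Start with the first solvent. Going from the gas phase to a conductor-like polarizable continuum model of acetonitrile at B3LYP-D3(BJ)/def2-SVP, in electronic energy, moves the barrier, counted from the minimum at the reactant end of the path, by 0.5 kcal/mol, which counts as about the same. Its second treatment comes next. Going from the gas phase to the SMD (solvation model based on density) continuum model of acetonitrile at B3LYP-D3(BJ)/def2-SVP, in electronic energy, moves the barrier, counted from the minimum at the reactant end of the path, by 0.7 kcal/mol, which counts as about the same. The other solvent gets the same pair of treatments. Going from the gas phase to a conductor-like polarizable continuum model of toluene at B3LYP-D3(BJ)/def2-SVP, in electronic energy, moves the barrier, counted from the minimum at the reactant end of the path, by 0.2 kcal/mol, which counts as about the same. Its second treatment closes the series. Going from the gas phase to the SMD (solvation model based on density) continuum model of toluene at B3LYP-D3(BJ)/def2-SVP, in electronic energy, moves the barrier, counted from the minimum at the reactant end of the path, by 0.5 kcal/mol, which counts as about the same.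

That leaves the question of where the step leads. The path shows a reaction energy of -21.2 kcal/mol in electronic energy between the minima at the two ends of the path at B3LYP-D3(BJ)/def2-SVP in the gas phase. The step ends with a reaction energy of -22.5 kcal/mol in electronic energy between the minima at the two ends of the path at ωB97M-V/def2-TZVP//B3LYP-D3(BJ)/def2-SVP in the gas phase.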